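Bonds to make and break in `[CH2:5]=[S+:8][O-:9].C[C:4](C)=[CH:1]C(=O)C(F)(F)F>>C[C:4]1(C)[CH2:5][S:8][O:9][C@H:1]1C(=O)C(F)(F)F`: C5-C4 and O9-C1 form, C5-S8 drops to a single bond, and C4-C1 drops to a single bond. As drawn, from left to right, this step is a 1,3-dipolar cycloaddition of a sulfine (a thiocarbonyl oxide) to an alkene. Note to self, left side first. The sulfine is a three-atom chain: C5 is a methylene carbon, doubly bonded to S8, and S8 also carries O9. As drawn, S8 has the formal plus charge and O9 the formal minus charge. The other reactant is a ketone with a carbon-carbon double bond right next to its carbonyl group. C4 and C1 are the two alkene carbons: C4 carries two methyl groups, C1 carries one hydrogen and the trifluoroacetyl group. Right side: one neutral molecule with a five-membered ring. Its ring atoms, in order, are C4, C5, S8, O9 and C1, with sulfur and oxygen as neighbours. S8 and O9 have no formal charge here. C1 is drawn as a stereocentre, bearing hydrogen, O9, C4 and the trifluoroacetyl group. C5 is a ring methylene carbon between C4 and S8. One set of geometries, optimised at B3LYP-D3(BJ)/def2-SVP, serves both levels; the energies are electronic, in the gas phase; reaction energies are differences between the separate, relaxed molecules of the two sides. The reaction energy of this step is -36.9 kcal/mol at B3LYP-D3(BJ)/def2-SVP, -17.6 kcal/mol at B3LYP-D3(BJ)/def2-TZVP; the shift is +19.3 kcal/mol. In this class, with 512 steps counted, the shift has a median of +18.3 kcal/mol, eight of ten from +17.3 kcal/mol to +19.8 kcal/mol; among those counted, this step lies inside that span. As to a further step of the class, the estimate of the reaction energy at B3LYP-D3(BJ)/def2-TZVP is the value at B3LYP-D3(BJ)/def2-SVP plus 18.3 kcal/mol, with a margin of 1.5 kcal/mol (how far the span above reaches from its median); the margin is on the shift between the two levels alone, not on how accurate either level is. On this step: -36.9 kcal/mol plus 18.3 kcal/mol gives -18.6 kcal/mol; the calculation at B3LYP-D3(BJ)/def2-TZVP has -17.6 kcal/mol, a gap of 1.0 kcal/mol, inside the margin. With the geometries unchanged, a better level, ωB97M-V/def2-TZVP, gives this step a reaction energy of -28.4 kcal/mol.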